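`C[C@@H:3]1[C:7](=O)[CH:2]=[C:9]1c1ccccc1Cl>>C/[CH:3]=[C:9](\c1ccccc1Cl)[CH:2]=[C:7]=O`

`CO[C:9]1=[CH:2][C:7](=O)[C@H:3]1C>>CO/[C:9]([CH:2]=[C:7]=O)=[CH:3]\C`

The two reactions drawn here belong to one class: read from left to right, each is an electrocyclic ring opening of a cyclobutenone to a vinylketene.

The single change between the two structures is the group on C9: a 2-chlorophenyl group in the 2-chlorophenyl member, a methoxy group in the methoxy member. Each reactant is a cyclobutenone, a four-membered carbon ring with one ketone and one ring double bond. Going round the ring, C3 carries a methyl group and a hydrogen, C7 the carbonyl oxygen, C2 a hydrogen, and C9 the varied group. In the 2-chlorophenyl member, a benzene ring is bonded to C9 through one of its carbons, with chlorine on the adjacent ring carbon. In the methoxy member, an oxygen atom links C9 to a methyl group. In both members C7-C3 breaks, and no bond forms between atoms that were apart. C7-C2 rises to a double bond, C9-C3 rises to a double bond, and C2-C9 drops to a single bond. C9 is neither end of the breaking bond: it stands next to C3, one end of C7-C3. Each product is an open chain: C7 keeps its oxygen at the ketene end, and C3 keeps its methyl group at the far end of the alkene.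

The barriers are given in electronic energy, all of them at B3LYP-D3(BJ)/def2-SVP; at 1.0 kcal/mol or less a gap counts as too close to call; the zero of both barriers is the reactant at its lowest located minimum; each structure is the one optimised in the gas phase, with the solvent model added by a single-point calculation. The 2-chlorophenyl member comes to a barrier of 25.7 kcal/mol in the gas phase, the methoxy member to one of 23.8 kcal/mol: the methoxy member has the lower barrier, by 1.9 kcal/mol. The barriers in a conductor-like polarizable continuum model of toluene are 26.8 kcal/mol for the 2-chlorophenyl member and 25.0 kcal/mol for the methoxy member: the methoxy member has the lower barrier, by 1.8 kcal/mol. Between the gas phase and the conductor-like model of toluene the two barriers move by +1.1 kcal/mol (the 2-chlorophenyl member) and +1.2 kcal/mol (the methoxy member): the gap (the methoxy member's barrier less the 2-chlorophenyl member's) goes from -1.9 kcal/mol to -1.8 kcal/mol and so moves by 0.1 kcal/mol. Across 350 counted pairs of 307 reactions in this class, the same change of medium moves a barrier by 0.8 kcal/mol in the median and a pair's gap by 0.2 kcal/mol, sizes without sign; eight of ten gaps move by 0.4 kcal/mol or less; of the 237 pairs whose gap is called in the gas phase, the order in the conductor-like model of toluene is the same in 224, the reverse in none and too close to call in 13; this pair is one of those counted. With a further pair of the class in view, the gap in the conductor-like model of toluene is estimated as the gap in the gas phase, plus or minus 0.4 kcal/mol in eight cases of ten; a barrier by itself moves by 0.8 kcal/mol in the median, at least twice as far as a gap (0.2 kcal/mol); these numbers leave aside how near the continuum model comes to the truth. This pair's own move of the gap, 0.1 kcal/mol, lies within the 0.4 kcal/mol that covers eight cases of ten; and the order stands: the lower barrier is the methoxy member's in the gas phase and in the conductor-like model of toluene.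

How often such an estimate holds was counted on some computed cases of the class; for further cases it may hold less often.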